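Student: When this diazoketone gives off nitrogen and turns into a ketene, what happens to the bonds along the way?

Let us stand at the reactant end of the path and simply read the molecule, `C[C@@H:2](c1ncco1)[C:6](=O)[CH:3]=[N+:5]=[N-:1]`. The carbonyl carbon C6 carries two carbon neighbours. One is C2, the stereocentre that holds a methyl group and the oxazole ring. The other is C3, the carbon that bears one hydrogen and the diazo group, bound to it through N5, with N1 at the outer end.

Now read the products, `C[C@@H:2](c1ncco1)[CH:3]=[C:6]=O` and `[N:5]#[N:1]`. C2 is attached to C3 there, and C6 has become the middle carbon of the ketene unit. That tells us what the path has to do. C2-C3 forms. C2-C6 breaks. C3-N5 breaks, and the two nitrogen atoms leave as a molecule of their own. In short, the group on C2 moves over from C6 to its neighbour C3.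

The drawings leave several things open. Does the nitrogen go while C2 migrates, or does one of these events come ahead of the other? Where on the path does the transition state lie? How high is the climb?

To follow the bonds we need a yardstick: by bond order is meant the Wiberg bond order in the IAO basis, by charge the IAO charge. We also need a convention for the energies: the level is B3LYP-D3(BJ)/def2-SVP in the gas phase and the energies are given in electronic energy, unless something else is named; a barrier is counted from the minimum at the reactant end of the path.

Look at the three bonds near the start of the stretch, and in particular at the distance from C2 to C3, two atoms that are joined only through C6 in the drawn reactant: at 3% of the stretch of the path in which the bonds change the electronic energy at B3LYP-D3(BJ)/def2-SVP in the gas phase is 18.9 kcal/mol above the minimum at the reactant end of the path, with C2-C3 at 2.51 Å (bond order 0.01), C2-C6 at 1.57 Å (0.89), C3-N5 at 1.50 Å (1.12).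

Next, the sequence. In the computed path, along the path C3-N5 changes before C2-C6. For the new bond of the migrating carbon the answer has the same form: along the path C3-N5 changes before C2-C3.

With that in hand, where is the top? The calculation finds that the transition state lies at 35% of the stretch of the path in which the bonds change. What stands there, in the same three bonds, is this: at 35% of the stretch of the path in which the bonds change the electronic energy at B3LYP-D3(BJ)/def2-SVP in the gas phase is 44.5 kcal/mol above the minimum at the reactant end of the path, with C2-C3 at 2.24 Å (bond order 0.17), C2-C6 at 1.65 Å (0.72), C3-N5 at 2.10 Å (0.27). Is that early or late? Judged by how far the bond changes have come, the transition state is early.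

How high is the climb, then? The path itself shows a 44.5 kcal/mol barrier in electronic energy above the minimum at the reactant end of the path at B3LYP-D3(BJ)/def2-SVP in the gas phase. A second energy evaluation on the same geometries yields a 35.3 kcal/mol barrier in electronic energy above the minimum at the reactant end of the path at ωB97M-V/def2-TZVP//B3LYP-D3(BJ)/def2-SVP in the gas phase.

What remains is the far end of the stretch. Look there for the place of C2 between its old and its new partner, and for the distance of the nitrogen from C3: at 100% of the stretch of the path in which the bonds change the electronic energy at B3LYP-D3(BJ)/def2-SVP in the gas phase is 2.1 kcal/mol below the minimum at the reactant end of the path, with C2-C3 at 1.58 Å (bond order 0.88), C2-C6 at 2.19 Å (0.07), C3-N5 at 2.95 Å (0.00).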